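What happens, bond by bond, when these two molecules react?

Let us begin with the groups in the drawing, `CC(=O)/[CH:1]=[N+:6](/C)[O-:5].CS(=O)(=O)[C:2](C)=[CH2:3]>>CC(=O)[C@H:1]1[N:6](C)[O:5][CH2:3][C@@:2]1(C)S(C)(=O)=O`. In the first molecule, C1 carries one hydrogen and an acetyl group, and a double bond joins it to N6. N6 carries a methyl group and O5, and the drawing puts a formal positive charge on N6 and a formal negative charge on O5. In the second molecule, C2 carries a methyl group and the methylsulfonyl group, and a double bond joins it to C3, a methylene end.

As drawn, from left to right, this step is a 1,3-dipolar cycloaddition of a nitrone to an alkene.

Now read the right-hand side. C1-C2 forms and O5-C3 forms, and C1, N6, O5, C3 and C2 make up a ring of five atoms. C1-N6 drops to a single bond, and C2-C3 drops to a single bond. The formal charges on N6 and O5 are gone, while the acetyl group stays on C1 and the methyl and methylsulfonyl groups stay on C2.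

Before we walk along the path, we need two conventions. What follows is electronic energy at B3LYP-D3(BJ)/def2-SVP in the gas phase, with each barrier counted from the complex of the two partners, wherever nothing else is named. Also, by bond order is meant the Wiberg bond order in the IAO basis, by charge the IAO charge.

Start with the two pairs that must join, C1 with C2 and O5 with C3. At 1% of the stretch of the path in which the bonds change, the electronic energy at B3LYP-D3(BJ)/def2-SVP in the gas phase is 8.2 kcal/mol above the complex of the two partners, with C1-C2 at 2.78 Å (bond order 0.05), O5-C3 at 2.46 Å (0.07).

Where does the transition state lie on the way to C1-C2 and O5-C3? 53% of the stretch of the path in which the bonds change lies before the transition state. That transition state is exo, with the methylsulfonyl group as the reference group, and s-cis at the carbonyl group on C1. The climb to this arrangement of C1, C2, O5 and C3 comes out as a 20.3 kcal/mol barrier at B3LYP-D3(BJ)/def2-SVP in the gas phase, in electronic energy, above the complex of the two partners, and beside it stands a 22.8 kcal/mol barrier at ωB97M-V/def2-TZVP//B3LYP-D3(BJ)/def2-SVP in the gas phase, in electronic energy, above the complex of the two partners.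

How far have C1-C2 and O5-C3 come at the transition state? Early or late is judged here by the bond orders: on average the two forming bonds have come 42% of their way at the transition state (early under 40%, late over 60%), which makes it central; the place on the way, in per cent of the stretch, is a second measure. Which of O5-C3 and C1-C2 has come further there? O5-C3 and C1-C2 are about equally far along at the transition state.

Do C1-C2 and O5-C3 change together or one after the other? Along the path O5-C3 and C1-C2 change together. C1-C2 has made half of its change by 59% of the stretch of the path in which the bonds change, and O5-C3 has made half of its change by 57% of that stretch. Along the path the bonds change in one stage.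

Now look at C1-C2 and O5-C3 once more, beyond the transition state. At 75% of the stretch of the path in which the bonds change, the electronic energy at B3LYP-D3(BJ)/def2-SVP in the gas phase is 12.2 kcal/mol above the complex of the two partners, with C1-C2 at 1.91 Å (bond order 0.70), O5-C3 at 1.75 Å (0.73). The path goes on beyond the point at 75% of that stretch: the energy there is still 32.9 kcal/mol above the minimum at the product end of the path. The calculation gives a -20.7 kcal/mol reaction energy at B3LYP-D3(BJ)/def2-SVP in the gas phase, in electronic energy, between the minima at the two ends of the path.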